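Which bonds do you have to make, and which do you have to break, to get across `CC(=O)[CH:3]=[N+:9]=[N-:7].C[C:2](C1CC1)=[S:5]>>CC(=O)[C@H:3]1[N:9]=[N:7][C@@:2](C)(C2CC2)[S:5]1`? The step drawn here, read from left to right, is a 1,3-dipolar cycloaddition of a diazo compound to a thiocarbonyl group.

Start with the left side. There you have `CC(=O)[CH:3]=[N+:9]=[N-:7]`, a diazo ketone: C3 carries one hydrogen and an acetyl group, and it is double-bonded to N9, which bears a formal positive charge, while the terminal nitrogen N7 bears a formal negative charge. Beside it stands `C[C:2](=[S:5])C1CC1`, a thioketone, in which S5 is double-bonded to C2, and C2 carries a methyl group and a cyclopropyl group.

What do you find on the right? One molecule, `CC(=O)[C@H:3]1[N:9]=[N:7][C@@:2](C)(C2CC2)[S:5]1`, with no formal charge on any atom. Which bonds are new? Look at how the ends pair up: the carbon end of the diazo unit, C3, takes the sulfur, so C3-S5 forms, and the terminal nitrogen takes the thiocarbonyl carbon, so N7-C2 forms. These two new bonds close a ring of five atoms: C3, N9, N7, C2 and S5.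

And what is gone? You can search the drawing for a pair of atoms that come apart, and you will find none. C3-N9 drops to a single bond. S5-C2 drops to a single bond as well. C3 and C2 are stereocentres in the product as drawn.

In this class two molecules become one; for both reaction energies the reactant side's energy is taken off the product side's: a difference between the separate, relaxed molecules of the two sides; everything here is at B3LYP-D3(BJ)/def2-SVP in the gas phase, the geometries and harmonic frequencies too; each species counts as an ideal gas at 1 atm, 298.15 K. In electronic energy the reaction energy is -17.6 kcal/mol, in free energy 0.2 kcal/mol: this step's correction comes to +17.8 kcal/mol. +15.4 kcal/mol is the entropy term by itself: two freely moving molecules have become one, which trades translation and rotation for vibration; zero-point energy and thermal enthalpy make up the other +2.4 kcal/mol of the correction. Leaving the class aside and counting all 22,021 computed steps in which two molecules become one, none larger than 28 non-hydrogen atoms, the correction has a median of +18.1 kcal/mol, and four in five lie between +16.1 kcal/mol and +19.7 kcal/mol; a step of an unknown class can go by this: add 18.1 kcal/mol to its electronic reaction energy, give or take 2.0 kcal/mol. The margin is too narrow for some kinds of joining, though, whose correction is only about 15 kcal/mol. In this class by itself 71 steps are counted: a median correction of +17.6 kcal/mol, with four in five from +16.5 kcal/mol to +18.5 kcal/mol; this step lies inside that range. On a further step of the class the estimate of the reaction energy in free energy is its electronic reaction energy plus 17.6 kcal/mol, give or take 1.1 kcal/mol (how far that range reaches from its median); neither margin says how accurate a reaction energy is at this level: each measures the spread of the correction. For this step the coarser estimate is 0.5 kcal/mol, the computed value 0.2 kcal/mol: 0.3 kcal/mol away, inside the coarser rule's margin of 2.0 kcal/mol. By the class's rule the estimate is -17.6 kcal/mol plus 17.6 kcal/mol, or 0.0 kcal/mol: a gap of 0.2 kcal/mol to the computed 0.2 kcal/mol, inside that rule's margin of 1.1 kcal/mol; the nearer estimate is the class's. On the same geometries the more reliable ωB97M-V/def2-TZVP gives this step an electronic reaction energy of -23.0 kcal/mol. In free energy that makes -5.2 kcal/mol, which is downhill, not uphill.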